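`C[Si](C)(C)[N:4]=[N+:7]=[N-:5].CN(C)[CH:6]=[CH2:3]`

I start with the ring. At the saddle point the reacting atoms close a ring of five: N4, N7, N5, C6, C3. Three come from the azide, two from the alkene.

I write the whole step down: `C[Si](C)(C)[N:4]=[N+:7]=[N-:5].CN(C)[CH:6]=[CH2:3]>>CN(C)[C@H:6]1[N:5]=[N:7][N:4]([Si](C)(C)C)[CH2:3]1`. One reactant is `C[Si](C)(C)[N:4]=[N+:7]=[N-:5]`. N4 carries the trimethylsilyl group. N7 sits in the middle with the formal positive charge. N5 is the terminal nitrogen with the formal negative charge. The other reactant is `CN(C)[CH:6]=[CH2:3]`. C6 carries the dimethylamino group. C3 is the methylene end.

Now the bonds. Two bonds form. N4-C3 forms, joining the silylated nitrogen to the methylene end. N5-C6 forms, joining the terminal nitrogen to the carbon with the amino group. C3-C6 drops to a single bond. N4-N7 drops to a single bond. The product is `CN(C)[C@@H]1CN([Si](C)(C)C)N=N1`, and as drawn both formal charges are gone.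

That settles the connectivity. Now I need a height. The saddle point and the minima on both sides were optimised once, at B3LYP-D3(BJ)/def2-SVP in the gas phase. Every further level is evaluated on those geometries. My convention, said once: energies are given in electronic energy at B3LYP-D3(BJ)/def2-SVP in the gas phase, unless something else is named, and a barrier is counted from the separated molecules.

Two questions stay open. How high is the barrier at the level of the geometries? What do the three further levels give on the same geometries?

I take the optimisation's own level as the start, and there the calculation finds a barrier in electronic energy above the separated molecules at B3LYP-D3(BJ)/def2-SVP in the gas phase that comes to 20.7 kcal/mol.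

I keep that functional and change the basis set. On those geometries I obtain a barrier in electronic energy above the separated molecules at B3LYP-D3(BJ)/def2-TZVP//B3LYP-D3(BJ)/def2-SVP in the gas phase that comes to 24.6 kcal/mol.

I keep this second basis set and change the functional. Here I get a barrier in electronic energy above the separated molecules at PBE0-D3(BJ)/def2-TZVP//B3LYP-D3(BJ)/def2-SVP in the gas phase that comes to 24.1 kcal/mol.

The remaining level returns to the basis set of the geometries. Its answer is a barrier in electronic energy above the separated molecules at ωB97X-D/def2-SVP//B3LYP-D3(BJ)/def2-SVP in the gas phase that comes to 25.2 kcal/mol.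

Those are the four barriers. Next question: what is the reaction energy of the step? I begin again at the start, where the computed value is a -16.9 kcal/mol reaction energy in electronic energy between the separate, relaxed molecules of the two sides at B3LYP-D3(BJ)/def2-SVP in the gas phase. The next level yields a -10.6 kcal/mol reaction energy in electronic energy between the separate, relaxed molecules of the two sides at B3LYP-D3(BJ)/def2-TZVP//B3LYP-D3(BJ)/def2-SVP in the gas phase. Then comes a -19.3 kcal/mol reaction energy in electronic energy between the separate, relaxed molecules of the two sides at PBE0-D3(BJ)/def2-TZVP//B3LYP-D3(BJ)/def2-SVP in the gas phase. The remaining level has a -23.6 kcal/mol reaction energy in electronic energy between the separate, relaxed molecules of the two sides at ωB97X-D/def2-SVP//B3LYP-D3(BJ)/def2-SVP in the gas phase.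

Now the shifts of the barrier, in the same order of levels. Set against B3LYP-D3(BJ)/def2-SVP, B3LYP-D3(BJ)/def2-TZVP//B3LYP-D3(BJ)/def2-SVP raises the barrier, counted from the separated molecules, by 3.9 kcal/mol, both in electronic energy in the gas phase. Set against B3LYP-D3(BJ)/def2-SVP, PBE0-D3(BJ)/def2-TZVP//B3LYP-D3(BJ)/def2-SVP raises the barrier, counted from the separated molecules, by 3.4 kcal/mol, both in electronic energy in the gas phase. Set against B3LYP-D3(BJ)/def2-SVP, ωB97X-D/def2-SVP//B3LYP-D3(BJ)/def2-SVP raises the barrier, counted from the separated molecules, by 4.4 kcal/mol, both in electronic energy in the gas phase.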